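`[H]/N=[CH:3]/[O:9][CH:7](C)[OH:5]`

The bonds to be made and broken run between C3, O5, C7 and O9 in `[H]/N=[CH:3]/[O:9][CH:7](C)[OH:5]>>C[CH:7]=[O:9].[H]/N=[CH:3]/[OH:5]`. A class means here the same pattern of bonds that form, break or change their order, between the same elements; its members are steps of two public data sets, computed anew.

What is the starting molecule? It is one open chain with O9 as the link between two carbons. On one side of O9 stands C3, which carries one hydrogen and a double bond to a nitrogen, and that nitrogen bears a hydrogen of its own. On the other side stands C7, which carries one hydrogen, a methyl group and the hydroxyl oxygen O5.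

What sits at the reacting atoms? C3 is bonded to one oxygen and to the nitrogen. C7 is bonded to two oxygens, O9 and O5, and to a methyl carbon. O9 bears two carbons, and O5 bears C7 and a hydrogen.

Which bonds change? C3-O5 forms. C3-O9 breaks, and C7-O5 breaks. C7-O9 rises to a double bond. The hydroxyl oxygen O5 thus passes from C7 to C3 with its hydrogen, and O9 stays on C7. The nitrogen and the methyl carbon stand outside these changes, and the double bond to the nitrogen is drawn on both sides.

What shape do the reacting atoms take at the saddle point? C3, O5, C7 and O9 form a ring of four atoms there.

What is new on the product side? The chain has become two molecules, `C[CH:7]=[O:9]`, which is acetaldehyde, and `[H]/N=[CH:3]/[OH:5]`, which is formimidic acid. C7 now bears a carbonyl oxygen, and C3 bears a hydroxyl group.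

Geometries from B3LYP-D3(BJ)/def2-SVP; on them electronic energies in the gas phase, barriers from the minimum at the reactant end of the path. The barrier of this step: 69.7 kcal/mol at B3LYP/def2-SVP; 69.9 kcal/mol at B3LYP-D3(BJ)/def2-SVP; the move, +0.2 kcal/mol. Among the 112 steps of its class computed alike the median move is -0.7 kcal/mol; between -1.5 kcal/mol and -0.1 kcal/mol lie eight of ten: this step lies over the upper end of that span. The barrier at B3LYP/def2-SVP with the class's median added came within 0.8 kcal/mol of the barrier at B3LYP-D3(BJ)/def2-SVP in eight of ten or more of these steps: allow for as much on a next step of the class. On this step itself 69.7 kcal/mol with the median added gives 69.0 kcal/mol, 0.9 kcal/mol from the 69.9 kcal/mol at B3LYP-D3(BJ)/def2-SVP: outside that allowance; without the median added the miss is 0.2 kcal/mol; this step is itself among the 112 steps counted.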